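Which bonds change in the step `O=[C:7]1[CH2:4][C@@:2](c2ccccc2)(c2ccoc2)[O:5]1>>O=[C:7]=[CH2:4].c1ccc([C:2](c2ccoc2)=[O:5])cc1`, and what barrier do two calculations on one set of geometries give for it?

C2 carries a phenyl ring and a furan ring, the furan joined through a ring carbon that has no bond to the furan oxygen. The other two neighbours of C2 are C4, a methylene carbon with two hydrogens and no further substituent, and the ring oxygen O5. C7 is bonded to C4 and O5 and bears a carbonyl oxygen outside the ring. As drawn, from left to right, this step is a [2+2] cycloreversion of a beta-lactone to a ketene and a carbonyl compound.

The step starts from one molecule and gives two. The reactant has a four-membered lactone ring made up of C7, C4, C2 and O5, and C2 is its one stereocentre as drawn. Each of the four bonds of this ring changes. C4-C2 and O5-C7, which share no atom, break. C4-C7 rises to a double bond, and C2-O5 rises to a double bond. No hydrogen changes its atom, and the phenyl and furan rings have no bond on the list of changes. The ring is lost, and two molecules stand in its place. One is the ketene `[CH2:4]=[C:7]=O`, where C7 bears its carbonyl oxygen and the new double bond to C4, and C4 bears its two hydrogens. The other is the carbonyl compound `[O:5]=[C:2](c1ccccc1)c1ccoc1`, where C2 bears the phenyl ring, the furan ring and the new double bond to O5.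

On geometries from B3LYP-D3(BJ)/def2-SVP throughout: electronic energies in the gas phase, with barriers from the reactant at its lowest located minimum. At B3LYP/def2-SVP this step's barrier is 42.1 kcal/mol, at B3LYP-D3(BJ)/def2-SVP 41.5 kcal/mol: a move by -0.6 kcal/mol. For that change the class's median is -0.6 kcal/mol over 164 steps computed alike; eight of ten lie between -1.1 kcal/mol and 0.0 kcal/mol; this step lies inside that span. For a next step of this class computed alike: add the class's median to the barrier at B3LYP/def2-SVP and allow for 0.6 kcal/mol: in eight of ten or more of these steps the sum lay that near the barrier at B3LYP-D3(BJ)/def2-SVP. For this step the sum is 41.5 kcal/mol and the barrier at B3LYP-D3(BJ)/def2-SVP 41.5 kcal/mol: 0.0 kcal/mol apart, within the allowance; with nothing added the two barriers lie 0.6 kcal/mol apart; this step is one of the 164 steps counted. This step's barrier is better taken from ωB97M-V/def2-TZVP, which on the same geometries gives 50.8 kcal/mol.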